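What bonds change in the step `COC(=O)[C:1]#[N+:8][N-:6]C.c1ccc(C[C:9]#[CH:3])nc1>>COC(=O)[c:1]1[n:8][n:6](C)[cH:3][c:9]1Cc1ccccn1`, and what barrier does it carry?

A methyl ester group sits on C1, joined through its carbonyl carbon, and C1-N8 is a triple bond. N8 carries the formal positive charge and is bonded to N6, which carries the formal negative charge and a methyl group. The second molecule ends in the triple bond C9-C3: C3 bears a hydrogen, and C9 bears a methylene group that links it to a pyridine ring, at the ring carbon next to the ring nitrogen.

As drawn, from left to right, this step is a 1,3-dipolar cycloaddition of a nitrile imine to an alkyne.

The reacting atoms of the nitrile imine are C1 and N6, the two atoms on either side of N8. Those of the alkyne are C9 and C3. Each of these four atoms takes one new bond, with C1 paired to C9 and N6 paired to C3. Two bonds form, C1-C9 and N6-C3, and no bond breaks. C1-N8 drops to a double bond, and C9-C3 drops to a double bond. The product is a neutral pyrazole with a new ring that holds both nitrogens side by side: C1 now bears the ester group and C9 the pyridine ring through its methylene link, while C3 bears its hydrogen and N6 its methyl group.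

In this class two molecules meet at the saddle point; its barriers here are measured from the separated molecules, at B3LYP-D3(BJ)/def2-SVP, on that level's own geometries and harmonic frequencies, each gas ideal at 1 atm, 298.15 K. To reach a free energy of activation the electronic barrier is corrected for zero-point energy, for thermal enthalpy and, through minus the temperature times its change, for entropy. In electronic energy the barrier is 4.2 kcal/mol, in free energy 18.0 kcal/mol: this step's correction comes to +13.8 kcal/mol. +13.4 kcal/mol is the entropy term by itself: where two molecules moved and turned freely, one unit does so at the saddle point, and the rest has become vibration. Over 155 counted steps of the class: a median correction of +12.6 kcal/mol, +11.4 kcal/mol to +14.5 kcal/mol for four in five; this step's correction lies inside that range. Adding 12.6 kcal/mol to the electronic barrier of each of these steps gave the one in free energy to within 1.9 kcal/mol in at least four cases in five: the margin to keep. Checked on this step itself: 16.8 kcal/mol from the rule, 18.0 kcal/mol from the calculation, a distance of 1.2 kcal/mol, inside the margin.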